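`C[CH:7](O)C[CH:8]1C[O:5]1`

A methyl group, a hydroxyl group and H7 sit on C7 in `C[CH:7](O)C[CH:8]1C[O:5]1>>C[C:7]1(O)C[CH:8]1C[OH:5]`, and one methylene group links C7 to C8. A carbon-carbon bond forms, a hydrogen-oxygen bond forms, a carbon-hydrogen bond breaks and a carbon-oxygen bond breaks: this pattern the step shares with the other members of its class, steps that start from one molecule, all from two public data sets, all recomputed alike. Membership goes by the changing bonds and by which of them share an atom, not by what else the molecule bears; the largest member has 10 non-hydrogen atoms. The reactant `C[CH:7](O)C[CH:8]1C[O:5]1` is a secondary alcohol with an epoxide at the end of its chain. C8 is a ring carbon of that epoxide and bears one hydrogen; the three-membered ring is completed by O5 and a second methylene group. O5 has no hydrogen on it in the reactant, and its two bonds both lie in the ring. Two bonds break: C7-H7, on the alcohol carbon, and C8-O5, which opens the epoxide. Two bonds form: C8-C7 and O5-H7. At the saddle point the reacting atoms C7, C8, O5 and H7 make up a ring of four atoms. The product `C[C:7]1(O)C[CH:8]1C[OH:5]` has a new three-membered ring of carbon atoms, made of C7, C8 and the methylene carbon that linked them. C7 now bears the methyl and hydroxyl groups and no hydrogen, which makes it a tertiary alcohol carbon. C8 now bears a hydroxymethyl group, whose oxygen is O5, with the former H7 on it. Counted from the minimum at the reactant end of the path: electronic energies, gas phase, geometries from B3LYP-D3(BJ)/def2-SVP throughout. 77.2 kcal/mol at M06-2X/def2-TZVP, 73.8 kcal/mol at ωB97M-V/def2-TZVP: this step's barrier moves by -3.4 kcal/mol between the two. For that change the class's median is -2.6 kcal/mol over 37 steps computed alike; eight of ten lie between -3.6 kcal/mol and -1.1 kcal/mol; this step lies inside that span. Take the barrier at M06-2X/def2-TZVP of a next step computed alike and add the median of its class; the barrier at ωB97M-V/def2-TZVP should lie within 1.5 kcal/mol of that: eight of ten or more of the counted steps lay inside. This step's own two misses: 3.4 kcal/mol with nothing added, 0.8 kcal/mol with the median added (74.6 kcal/mol against 73.8 kcal/mol); the second is within the allowance. This step is one of the 37 steps counted.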